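Start with the ring as drawn, `COC[C:6]1=[CH:8][CH:9]=[CH:7][C@@:5]1(C)[C:2](=O)OC`. It has five carbons and one saturated position. That position is C5, which carries a methyl group and the methyl ester, attached through the ester carbon C2. On one side of C5 stands C6, which carries the methoxymethyl group. On the other side stands C7, which carries a hydrogen. C6 is double-bonded to C8, C7 is double-bonded to C9, and C8 and C9 are joined by a single bond.

At the bench I read this as a ring with one group able to walk. The ester carbon has two neighbouring landing sites, and C2-C5 breaks on either route. The fork lies in where C2 lands.

The shift away from the group takes it to C7: `COC[C:6]1=[CH:8][CH:9]=[CH:7][C@@:5]1(C)[C:2](=O)OC>>COC[C:6]1=[C:5](C)[C@H:7]([C:2](=O)OC)[CH:9]=[CH:8]1`. Here C2-C7 forms, C5-C6 rises to a double bond and C9-C8 rises to a double bond, while C7-C9 drops to a single bond and C8-C6 drops to a single bond. The new saturated carbon, C7, holds the ester and a hydrogen.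

The shift onto the substituted carbon takes it to C6: `COC[C:6]1=[CH:8][CH:9]=[CH:7][C@:5]1(C)[C:2](=O)OC>>COC[C@@:6]1([C:2](=O)OC)[CH:8]=[CH:9][CH:7]=[C:5]1C`. This drawing starts from the mirror image of the reactant above, but either enantiomer can take either path. Here C2-C6 forms, C5-C7 rises to a double bond and C8-C9 rises to a double bond, while C6-C8 drops to a single bond and C9-C7 drops to a single bond. The new saturated carbon, C6, holds the ester and the methoxymethyl group on one atom. In both products C5 keeps its methyl group and joins a double bond.

Three questions are open. What does each transition state look like? How high is each barrier? And what tells the two transition states apart?

To follow the ester carbon I need bond changes and charges, and bond orders are Wiberg bond orders in the IAO basis and charges are IAO charges, at B3LYP-D3(BJ)/def2-SVP. On the way to C7, C2-C7 stands at 47% of its change in bond order at the transition state of the shift away from the group path. On the way to C6, C2-C6 stands at 48% of its change in bond order at the transition state of the shift onto the substituted carbon path.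

Now the climb itself. Energies are given in electronic energy at ωB97M-V/def2-TZVP//B3LYP-D3(BJ)/def2-SVP in the gas phase, unless something else is named, and a barrier is counted from the reactant at its lowest located minimum. Side by side, the barrier in electronic energy above the reactant at its lowest located minimum at ωB97M-V/def2-TZVP//B3LYP-D3(BJ)/def2-SVP in the gas phase on the shift onto the substituted carbon path, 31.2 kcal/mol, and that on the shift away from the group path, 31.6 kcal/mol, are about the same. As a gap between the two paths, the barrier in electronic energy above the reactant at its lowest located minimum at ωB97M-V/def2-TZVP//B3LYP-D3(BJ)/def2-SVP in the gas phase of the shift away from the group path and that of the shift onto the substituted carbon path lie 0.4 kcal/mol apart, which counts as about the same. The shift onto the substituted carbon path and the shift away from the group path lie too close to name a winner.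

What about the two products? The reaction energy in electronic energy between the separate, relaxed molecules of the two sides at ωB97M-V/def2-TZVP//B3LYP-D3(BJ)/def2-SVP in the gas phase on the shift onto the substituted carbon path, -1.5 kcal/mol, and that on the shift away from the group path, -1.1 kcal/mol, are about the same.

Next, the transition states. Where does each one sit along its path? The transition state is central in both paths. How do the breaking bond and the forming bond compare on the route to C6? At the transition state of the shift onto the substituted carbon path, C2-C5 and C2-C6 are about equally far along. C2 and C5 are the atoms that the two paths share, and the two paths are about the same in the share of its change in bond order that C2-C5 has made, the charge on C2 and the charge on C5, all at the transition state.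

The paths part at the receiving carbon, a different atom on each route: one bears a hydrogen, the other the methoxymethyl group. That is the place to look at the charge. The calculation shows a charge of -0.15 e on C7 at the transition state of the shift away from the group path, and beside it stands a charge of -0.02 e on C6 at the transition state of the shift onto the substituted carbon path.

A second pair of barriers stands beside the ones above, and the barrier in electronic energy above the reactant at its lowest located minimum at B3LYP-D3(BJ)/def2-SVP in the gas phase on the shift onto the substituted carbon path, 29.4 kcal/mol, and that on the shift away from the group path, 30.1 kcal/mol, are about the same.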